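The forecaster had the drawing of the step and the list of bonds that change, and it had no barrier, no distance and no charge from the calculation. Here is that drawing: `C/[CH:5]=[N:9]\[NH:7]O>>[H]/[O+]=[N:7]/[NH:9][CH-:5]C`.

Read the left side as you would any starting material. A methyl group sits on C5, C5 is doubly bonded to N9, and N9 is joined to N7. N7 carries H7 and a hydroxyl group. On the right side the former H7 sits on N9, so N7-H7 breaks and N9-H7 forms in the same step. C5-N9 drops to a single bond. The drawing also puts a positive charge on the oxygen, now doubly bonded to N7 and still holding its own hydrogen, and a negative charge on C5. The methyl group stays on C5, and N7 stays joined to N9.

The forecaster reasoned that H7 had to cross between two nitrogens already bonded to each other, bridging them on the way. It thought the sharp angles of such a bridge would be expensive. It argued that the right side would lie far above the left, because it judged a methyl group a poor support for negative charge and the oxygen a poor bearer of positive charge. The forecaster concluded that the bridge and the climb to the product would give a barrier sitting above the product. The forecaster concluded that the transition state would be late, looking like the product and less like the reactant. It expected N7-H7 to be stretched a good way and N9-H7 to be already fairly short at that point, with both beyond a normal distance for such a bond.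

Now for the calculation. The path has a single stage, and the saddle point on it has a single imaginary frequency of 1626i cm-1. What follows is electronic energy at ωB97M-V/def2-TZVP on geometries from B3LYP-D3(BJ)/def2-SVP in the gas phase wherever nothing else is named, with each barrier counted from the minimum at the reactant end of the path.

Take the two ends of the step to begin with: the calculation gives a reaction energy in electronic energy between the minima at the two ends of the path at ωB97M-V/def2-TZVP//B3LYP-D3(BJ)/def2-SVP in the gas phase that comes to 17.5 kcal/mol. Next comes the height of the crossing. The crossing itself costs a 66.5 kcal/mol barrier in electronic energy above the minimum at the reactant end of the path at ωB97M-V/def2-TZVP//B3LYP-D3(BJ)/def2-SVP in the gas phase. The blind forecast of 52.0 kcal/mol for the barrier in electronic energy above the minimum at the reactant end of the path at ωB97M-V/def2-TZVP//B3LYP-D3(BJ)/def2-SVP in the gas phase lies 14.5 kcal/mol under the calculated value.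

Now the moving hydrogen, looked at bond by bond. The reactant has N7-H7 at 1.02 Å at the reactant end of the path. At the saddle point the optimised structure has N7-H7 at 1.39 Å at the transition state. The forecast of 1.30 Å for N7-H7 is 0.09 Å shorter than the calculated value and counts as a hit.

The new bond on N9 can be read from the other side of the path. The product has N9-H7 at 1.03 Å at the product end of the path, and the saddle point has N9-H7 at 1.14 Å at the transition state. The forecast of 1.21 Å for N9-H7 is 0.07 Å longer than the calculated value and counts as a hit.

The same hydrogen motion can be read from the imaginary mode. N7-H7 makes up 74% of the stretching of the two forming and breaking bonds in the imaginary mode, while N9-H7 makes up 26% of the stretching of the two forming and breaking bonds in the imaginary mode.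

Charges and bond orders come next. Charges are IAO charges and bond orders are Wiberg bond orders in the IAO basis, at B3LYP-D3(BJ)/def2-SVP. Three atoms are worth reading at the reactant and again at the saddle point. The moving hydrogen has a charge of 0.24 e on H7 at the reactant end of the path and a charge of 0.34 e on H7 at the transition state. Its old partner has a charge of -0.10 e on N7 at the reactant end of the path and a charge of -0.22 e on N7 at the transition state. Its new partner has a charge of -0.16 e on N9 at the reactant end of the path and a charge of -0.19 e on N9 at the transition state.

How far have the bonds come at the saddle point? The structure there has N9-H7 with a bond order of 0.56, N7-H7 with a bond order of 0.30 and C5-N9 with a bond order of 1.59. Counted as change, N9-H7 has made 65% of its change in bond order, and N7-H7 has made 68% of its change in bond order. On average the two forming and breaking bonds stand at 67% of their change in bond order, with a synchronicity of 0.98 at the transition state. The blind forecast that the transition state would be late holds: the transition state is late.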